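`C[C:3](=[O:1])[C:2](c1cccnc1)=[C:8]=[O:10].C[C:7](C(F)(F)F)=[O:5]`

Which bonds have to be made, and which have to change, for O1-C7 and C8-O5 to appear in `C[C:3](=[O:1])[C:2](c1cccnc1)=[C:8]=[O:10].C[C:7](C(F)(F)F)=[O:5]>>C[C:3]1=[C:2](c2cccnc2)[C:8](=[O:10])[O:5][C@:7](C)(C(F)(F)F)[O:1]1`?

The step drawn here, read from left to right, is a [4+2] cycloaddition of an alpha-oxoketene with a carbonyl compound to a 1,3-dioxin-4-one.

Let us take it bond by bond. Two bonds form, O1-C7 and C8-O5, and each of them links one reactant to the other. No pair of atoms bonded on the left comes apart on the right, and no atom leaves: the new bonds are paid for by changes within the double bonds.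

Look at the two molecules on the left. In the alpha-oxoketene, C2 is doubly bonded to C8, and C8 is doubly bonded to O10. C2 also carries a pyridyl ring, joined through a ring carbon beta to the ring nitrogen, and an acetyl group. The carbonyl carbon of that acetyl group is C3, with O1 as its oxygen and a methyl group as its other substituent. The second molecule is a ketone: C7 is doubly bonded to O5 and bears a methyl group and a trifluoromethyl group.

The right side holds one molecule, built on a six-membered ring. Its ring atoms run O1, C3, C2, C8, O5, C7. O1-C3, C2-C8 and C7-O5 each drop to a single bond, while C3-C2 rises to a double bond. C8 stands in the ring as a carbonyl carbon, with O10 outside the ring. C7 now has four different substituents, O1, O5, the methyl group and the trifluoromethyl group, and is drawn as a stereocentre of one configuration.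

A reaction energy is the difference between the separate, relaxed molecules of the two sides; the comparison is of electronic energies in the gas phase; both levels are run on one set of geometries, from B3LYP-D3(BJ)/def2-SVP. This step's reaction energy is -26.8 kcal/mol at B3LYP/def2-SVP and -34.4 kcal/mol at B3LYP-D3(BJ)/def2-SVP; the shift is -7.6 kcal/mol. In this class, with 473 steps counted, the median shift is -6.1 kcal/mol, with eight of ten between -7.6 kcal/mol and -4.3 kcal/mol; this step, one of those counted, lies at the lower end of that span. For a further step of this class, the estimate of the reaction energy at B3LYP-D3(BJ)/def2-SVP is the value at B3LYP/def2-SVP less 6.1 kcal/mol; 1.8 kcal/mol is the margin, as far as that span reaches from the median; the margin tells how well the one level can stand in for the other in this class, not how accurate either is. For this step the rule yields -26.8 kcal/mol less 6.1 kcal/mol, that is -32.9 kcal/mol; at B3LYP-D3(BJ)/def2-SVP the calculation gives -34.4 kcal/mol; the two values lie 1.5 kcal/mol apart, inside the margin.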